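At the reactant end of the path stands `C[n:3]1[n:2][n:5][c:4](-c2ccc(C3CC3)o2)[n:6]1`, with every ring bond in place. Take nothing in this drawing on trust and read it atom by atom. The methyl group stands on N3. N3 is bonded to N2 and to N6 in the ring; N2 is bonded to N5, N5 to C4, and C4 to N6, which closes the ring. C4 carries the furan ring, and the furan ring carries the cyclopropyl group on its other carbon next to the oxygen. The tetrazole is a five-membered ring of four nitrogen atoms and one carbon atom.

The whole step, as drawn, is `C[n:3]1[n:2][n:5][c:4](-c2ccc(C3CC3)o2)[n:6]1>>C[N-:3][N+:6]#[C:4]c1ccc(C2CC2)o1.[N:2]#[N:5]`.

As drawn, from left to right, this step is a loss of dinitrogen from a 2,5-disubstituted tetrazole to a nitrile imine.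

Now compare the two sides bond by bond. C4-N5 and N3-N2 are present on the left and absent on the right: two bonds break. N2 and N5 stay bonded to each other and leave as `[N:2]#[N:5]`, with N2-N5 drawn as a triple bond. What remains is `C[N-:3][N+:6]#[C:4]c1ccc(C2CC2)o1`. There N3 holds the methyl group and bears a formal negative charge, N6 bears a formal positive charge and stands between N3 and C4, and C4-N6 is drawn as a triple bond. The furan ring and the cyclopropyl group are drawn alike on both sides. All of this is bookkeeping from the drawing; it says nothing of energies or of positions along the path.

Those need a calculation, and its terms have to be clear. The level is B3LYP-D3(BJ)/def2-SVP in the gas phase and the energies are given in electronic energy, unless something else is named; a barrier is counted from the minimum at the reactant end of the path. The bond orders are of Wiberg's kind, in the IAO basis.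

Where on the path does the transition state lie? The transition state comes at 52% of the stretch of the path in which the bonds change.

And how much of their change have C4-N5 and N3-N2 made by then? The two breaking bonds have made 66% of their change in bond order at the transition state, on average: by that measure (under 40% early, over 60% late) it is late; where it lies on the way, in per cent of the stretch, is another measure.

Close to that place, what do C4-N5 and N3-N2 look like? In the calculation, 49% into the stretch of the path in which the bonds change, the electronic energy at B3LYP-D3(BJ)/def2-SVP in the gas phase stands at 43.0 kcal/mol above the minimum at the reactant end of the path; C4-N5 is 1.76 Å long (bond order 0.60), N3-N2 is 2.05 Å long (0.42).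

And the saddle point itself, how high does it stand? The calculation finds a barrier in electronic energy above the minimum at the reactant end of the path at B3LYP-D3(BJ)/def2-SVP in the gas phase that comes to 43.2 kcal/mol. Beside it stands a barrier in electronic energy above the minimum at the reactant end of the path at ωB97M-V/def2-TZVP//B3LYP-D3(BJ)/def2-SVP in the gas phase that comes to 50.7 kcal/mol.

What is left of C4-N5 and N3-N2 on the far side of the saddle point? On the computed path, 75% into the stretch of the path in which the bonds change, the electronic energy at B3LYP-D3(BJ)/def2-SVP in the gas phase stands at 37.0 kcal/mol above the minimum at the reactant end of the path; C4-N5 is 2.14 Å long (bond order 0.20), N3-N2 is 2.29 Å long (0.17). The point at 75% of that stretch is not the path's end: its energy stands 15.9 kcal/mol above the minimum at the product end of the path. In the calculation the step carries a 21.1 kcal/mol reaction energy in electronic energy between the minima at the two ends of the path at B3LYP-D3(BJ)/def2-SVP in the gas phase.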